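`COC(=O)C[CH:7](CC(=O)OC)[S:9][S@@:8](C)=[O:4]`

Let us start with what sits around the reacting atoms. C7 carries H7, S9 and two methylene groups, and each methylene group ends in a methyl ester. S9 is joined to S8, and S8 carries a methyl group and the oxygen O4.

We write the step out on the board: `COC(=O)C[CH:7](CC(=O)OC)[S:9][S@@:8](C)=[O:4]>>COC(=O)C[C:7](CC(=O)OC)=[S:9].C[S:8][OH:4]`.

As drawn, from left to right, this step is a syn elimination of a thiosulfinate over five centres, giving a thiocarbonyl compound and a sulfenic acid.

Reading across, H7-O4 forms, H7-C7 breaks and S9-S8 breaks. C7-S9 rises to a double bond and S8-O4 drops to a single bond. At the transition state the reacting atoms H7, O4, S8, S9 and C7 form a ring of five atoms.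

How high is this climb, and where does it end? The forecaster reasoned that the S9-S8 bond was long and weak. It reasoned that O4 was well placed to reach H7. The forecaster judged that the ester-bearing methylene groups were not conjugated with the forming thiocarbonyl. From this one would expect a barrier eased by the weak sulfur-sulfur bond. For the products, the forecaster thought the carbon-sulfur pi bond weak and the sulfenic acid fragile. The product pair should not recover all the energy of the bonds broken, and the step should be endothermic in electronic energy.

Now we turn to the calculation. What follows is electronic energy at ωB97M-V/def2-TZVP on geometries from B3LYP-D3(BJ)/def2-SVP in the gas phase wherever nothing else is named, with each barrier counted from the reactant at its lowest located minimum.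

At the saddle point we find a barrier in electronic energy above the reactant at its lowest located minimum at ωB97M-V/def2-TZVP//B3LYP-D3(BJ)/def2-SVP in the gas phase that comes to 26.5 kcal/mol.

The blind forecast of 28.0 kcal/mol for the barrier in electronic energy above the reactant at its lowest located minimum at ωB97M-V/def2-TZVP//B3LYP-D3(BJ)/def2-SVP in the gas phase was 1.5 kcal/mol too high, which counts as a hit.

Let us go through the kinds of energy one at a time. Next on the board comes a barrier in electronic energy with zero-point energy above the reactant at its lowest located minimum at ωB97M-V/def2-TZVP//B3LYP-D3(BJ)/def2-SVP in the gas phase that comes to 22.6 kcal/mol.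

Enthalpy gives us a barrier in enthalpy above the reactant at its lowest located minimum at ωB97M-V/def2-TZVP//B3LYP-D3(BJ)/def2-SVP in the gas phase that comes to 22.5 kcal/mol.

Turning to free energy, we write a barrier in free energy (harmonic, 1 atm) above the reactant at its lowest located minimum at ωB97M-V/def2-TZVP//B3LYP-D3(BJ)/def2-SVP in the gas phase that comes to 23.8 kcal/mol.

The treatment of low modes after Grimme gives each vibration an entropy between that of a harmonic oscillator and that of a free rotor, closer to the rotor the softer the vibration, while zero-point energy and enthalpy stay harmonic.

That treatment gives us a barrier in free energy (low modes after Grimme, 1 atm) above the reactant at its lowest located minimum at ωB97M-V/def2-TZVP//B3LYP-D3(BJ)/def2-SVP in the gas phase that comes to 23.1 kcal/mol.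

A change of standard state brings a barrier in free energy (harmonic, 1 M) above the reactant at its lowest located minimum at ωB97M-V/def2-TZVP//B3LYP-D3(BJ)/def2-SVP in the gas phase that comes to 23.8 kcal/mol.

With the low modes treated after Grimme, the same change brings a barrier in free energy (low modes after Grimme, 1 M) above the reactant at its lowest located minimum at ωB97M-V/def2-TZVP//B3LYP-D3(BJ)/def2-SVP in the gas phase that comes to 23.1 kcal/mol.

Where does the step lead? The two ends of the path show a 9.9 kcal/mol reaction energy in electronic energy between the minima at the two ends of the path at ωB97M-V/def2-TZVP//B3LYP-D3(BJ)/def2-SVP in the gas phase.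

The geometry method alone shows a -1.6 kcal/mol reaction energy in electronic energy between the minima at the two ends of the path at B3LYP-D3(BJ)/def2-SVP in the gas phase.

Full separation brings an 18.0 kcal/mol reaction energy in electronic energy between the separate, relaxed molecules of the two sides at ωB97M-V/def2-TZVP//B3LYP-D3(BJ)/def2-SVP in the gas phase.

On the energy of the whole step, the blind forecast of 9.0 kcal/mol for the reaction energy in electronic energy between the separate, relaxed molecules of the two sides at ωB97M-V/def2-TZVP//B3LYP-D3(BJ)/def2-SVP in the gas phase was 9.0 kcal/mol too low.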